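`C[N+:1]([B-:7](F)(F)[CH2:6][C:4](c1ccoc1)=[CH2:2])=[CH2:8]>>C[N:1]([B:7](F)F)[CH2:8][CH2:2][C:4](c1ccoc1)=[CH2:6]`

`C[N+:1]([B-:7](F)(F)[CH2:6][C:4](c1cccc(C#N)c1)=[CH2:2])=[CH2:8]>>C[N:1]([B:7](F)F)[CH2:8][CH2:2][C:4](c1cccc(C#N)c1)=[CH2:6]`

One class holds both reactions shown: taken from left to right as drawn, either one is a transfer of the allyl group from boron to the imine carbon within the adduct of an allylborane with an imine, over a ring of six, giving an aminoborane.

Only one thing differs between the two structures: the group on C4, which is 3-furyl in the 3-furyl member and 3-cyanophenyl in the 3-cyanophenyl member. The 3-furyl group is a five-membered ring with one oxygen in it, the 3-cyanophenyl group a six-membered carbon ring carrying a cyano group, and each is tied to C4 through a ring carbon. Left-hand side, both members: one molecule, with N1 carrying a formal plus and B7 a formal minus. N1 has a methyl group, a bond to B7 and a double bond to the methylene end C8. B7 has two fluorines and C6, C6 is joined to C4, and C4 is double-bonded to the methylene end C2. Right-hand side, both members: again one molecule, now with no formal charges. What's new, same for both: C2-C8 forms, so C2 and C8 make a two-carbon link from N1 to C4. What's gone: C6-B7 breaks, which leaves B7 with two fluorines and N1. N1-C8 drops to a single bond, C2-C4 drops to a single bond, and C4-C6 rises to a double bond, with C6 now the methylene end. Note for later: on each side the group sits right on C4, an atom whose bonds to C2 and C6 both change.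

Two reaction energies within 1.0 kcal/mol of each other are too close to call; otherwise the more negative one is named as the lower; the same structures, those optimised at B3LYP-D3(BJ)/def2-SVP, are used at both levels; right-hand side less left-hand side, taken between the reactant and the product, each at its lowest located minimum: that is either member's reaction energy; gas phase and electronic energy are common to the four reaction energies.

Taken at B3LYP-D3(BJ)/def2-SVP, the reaction energy is -22.7 kcal/mol in the 3-furyl member's case and -24.0 kcal/mol in the 3-cyanophenyl member's; the two differ by 1.3 kcal/mol, with the 3-cyanophenyl member the lower.

The 3-furyl member has a reaction energy of -23.5 kcal/mol at ωB97M-V/def2-TZVP, the 3-cyanophenyl member one of -23.8 kcal/mol; with a difference of 0.3 kcal/mol no lower member is named.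

Subtracting the 3-furyl member's reaction energy from the 3-cyanophenyl member's gives the energy of a formal exchange: the 3-cyanophenyl member's reaction forwards, the 3-furyl member's backwards.

Between B3LYP-D3(BJ)/def2-SVP and ωB97M-V/def2-TZVP the shifts in reaction energy are -0.8 kcal/mol for the 3-furyl member, +0.2 kcal/mol for the 3-cyanophenyl member: the difference goes from -1.3 kcal/mol to -0.3 kcal/mol, a change of 1.0 kcal/mol.

From 134 reactions of this class 182 pairs were formed and counted: one reaction energy shifts by 0.6 kcal/mol and a pair's difference by 0.6 kcal/mol (median sizes); in eight pairs out of ten the difference changes by 1.0 kcal/mol at most; of 102 pairs with a lower member at B3LYP-D3(BJ)/def2-SVP, that member is still the lower at ωB97M-V/def2-TZVP in 89, the other one in none, and the call is too close in 13; this pair was itself counted for the class.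

If a further pair from the class is to be judged, the difference at B3LYP-D3(BJ)/def2-SVP is kept as the estimate at ωB97M-V/def2-TZVP, with 1.0 kcal/mol either way covering eight cases out of ten; of the 102 ranked pairs the ranking survives in 89; in this class one reaction energy alone shifts no more than a difference changes: 0.6 kcal/mol against 0.6 kcal/mol in the median; whether either level is right in itself, these counts do not say.

The rule, applied to this pair, misses by 1.0 kcal/mol, within the 1.0 kcal/mol allowed; the 3-cyanophenyl member lies lower at B3LYP-D3(BJ)/def2-SVP, while at ωB97M-V/def2-TZVP no lower member can be named.

How often such an estimate holds was counted on some computed cases of the class; for further cases it may hold less often.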